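`C/[CH:7]=[CH:2]/[CH2:8][CH2:1]/[CH:6]=[CH:3]/C(N)=O>>C[C@@H:7]([CH:2]=[CH2:8])[C@@H:3](C(N)=O)[CH:6]=[CH2:1]`

`C/[CH:7]=[CH:2]/[CH2:8][CH2:1]/[CH:6]=[CH:3]/C1OCCO1>>C[C@@H:7]([CH:2]=[CH2:8])[C@@H:3](C1OCCO1)[CH:6]=[CH2:1]`

Read from left to right, both reactions drawn here are of one class: each is a Cope rearrangement.

In both the carbamoyl member and the 1,3-dioxolan-2-yl member, the same six-carbon chain carries the reaction: the double bond C7-C2, the methylene carbons C8 and C1, and the double bond C6-C3. A methyl group sits on C7 in each molecule. In both reactions the new single bond C7-C3 forms and the single bond C8-C1 breaks. C2-C8 rises to a double bond and C1-C6 rises to a double bond, while C7-C2 drops to a single bond and C6-C3 drops to a single bond. One group differs, and it sits directly on C3, an atom that gains a bond in the reaction. The carbamoyl member carries a primary amide there, attached through its carbonyl carbon. The 1,3-dioxolan-2-yl member carries a saturated five-membered ring with two oxygen atoms, attached through the ring carbon between those oxygens. In each product C7 and C3 are neighbours, and each bears a vinyl group: C2 and C8 on C7, C6 and C1 on C3. C7 keeps the methyl group and C3 keeps the varied group, and both atoms are drawn as stereocentres with a defined configuration.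

Both kinds of energy rest on the geometries computed at B3LYP-D3(BJ)/def2-SVP, and the harmonic frequencies are computed there too; the level and the medium stay the same throughout: B3LYP-D3(BJ)/def2-SVP, in the gas phase; for either member a barrier is the height above the reactant at its lowest located minimum; no lower barrier is named where the two lie within 1.0 kcal/mol; for the free energies every molecule counts as an ideal gas at 1 atm and 298.15 K. In electronic energy the barrier is 32.1 kcal/mol for the carbamoyl member and 35.8 kcal/mol for the 1,3-dioxolan-2-yl member; the gap is 3.7 kcal/mol, and the lower barrier is the carbamoyl member's. The carbamoyl member comes to a barrier of 33.5 kcal/mol in free energy, the 1,3-dioxolan-2-yl member to one of 36.4 kcal/mol, a gap of 2.9 kcal/mol with the carbamoyl member as the lower. The barriers move by +1.4 kcal/mol for the carbamoyl member and by +0.6 kcal/mol for the 1,3-dioxolan-2-yl member between electronic energy and free energy; the gap, the 1,3-dioxolan-2-yl member's barrier less the carbamoyl member's, goes from +3.7 kcal/mol to +2.9 kcal/mol: a move of 0.8 kcal/mol. Over 249 counted pairs, made of 192 reactions of this class, by size, the median move is 0.7 kcal/mol for a barrier and 0.4 kcal/mol for a gap, and eight gaps of ten move by 0.7 kcal/mol or less; among the 150 pairs with a called gap in electronic energy the order is the same in free energy for 139, the other way round for none and too close to call for 11; this pair is one of those counted. As for a further pair of this class, carry the gap over from electronic energy to free energy unchanged and allow 0.7 kcal/mol, which covers eight cases of ten; against a gap's 0.4 kcal/mol, a barrier's own median move is 0.7 kcal/mol: more, but not twice as much; the 0.7 kcal/mol comes from the spread of the gaps' moves and holds nothing of the error of the harmonic treatment. With 0.8 kcal/mol, the move of this pair's gap lies beyond the 0.7 kcal/mol that eight of ten keep; the order of the two holds, with the carbamoyl member the lower in electronic energy as in free energy.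

How often such an estimate holds was counted on some computed cases of the class; for further cases it may hold less often.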